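`C/[CH:10]=[CH:7]/Br.Clc1ccc([C:1](=[O:4])[O:6][OH:9])cc1`

In the first molecule a carbon-carbon double bond joins C10 and C7. C10 carries a methyl group and a hydrogen, and C7 carries a bromine atom and a hydrogen. The second molecule has a benzene ring with chlorine opposite C1. C1 carries the carbonyl oxygen O4 and the oxygen O6, O6 is bonded to O9, and O9 holds H9.

The reaction as drawn is `C/[CH:10]=[CH:7]/Br.Clc1ccc([C:1](=[O:4])[O:6][OH:9])cc1>>C[C@@H:10]1[C@@H:7](Br)[O:9]1.Clc1ccc([C:1]([OH:4])=[O:6])cc1`.

Reading across the arrow, three bonds form and two break. O9 is bonded to both C10 and C7 on the right, and these three atoms make a three-membered ring. C10-O9 and C7-O9 form, and H9-O4 forms as well. O9-H9 and O9-O6 break. C10-C7 drops to a single bond, O6-C1 rises to a double bond, and C1-O4 drops to a single bond.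

As drawn, from left to right, this step is an epoxidation of an alkene by a peracid (the Prilezhaev reaction).

The saddle point between these two sides and the minima on both sides were optimised at B3LYP-D3(BJ)/def2-SVP. Two further levels, PBE0-D3(BJ)/def2-SVP and ωB97M-V/def2-TZVP, are single points on those structures. What does each of these levels do to the barrier, and by how much? How high is the saddle point at each of the three levels?

Unless something else is named, an energy here is an electronic energy at B3LYP-D3(BJ)/def2-SVP in the gas phase and a barrier is counted from the separated molecules.

The first change of level keeps the basis set and replaces the functional. On the computed structures, going from B3LYP-D3(BJ)/def2-SVP to PBE0-D3(BJ)/def2-SVP//B3LYP-D3(BJ)/def2-SVP, in electronic energy in the gas phase, raises the barrier, counted from the separated molecules, by 3.5 kcal/mol.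

The second change of level replaces the functional and the basis set alike. For this saddle point, going from B3LYP-D3(BJ)/def2-SVP to ωB97M-V/def2-TZVP//B3LYP-D3(BJ)/def2-SVP, in electronic energy in the gas phase, raises the barrier, counted from the separated molecules, by 11.4 kcal/mol.

With both shifts settled, the question of the height itself remains. In the calculation, keeping the structures of the saddle point and of the minima on both sides as B3LYP-D3(BJ)/def2-SVP gave them, the barrier in electronic energy above the separated molecules in the gas phase is 13.6 kcal/mol at B3LYP-D3(BJ)/def2-SVP, 17.1 kcal/mol at PBE0-D3(BJ)/def2-SVP and 25.0 kcal/mol at ωB97M-V/def2-TZVP.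

The last question concerns the two ends of the reaction as drawn. What separates the molecules on the left of the arrow from those on the right? The calculation gives a -50.4 kcal/mol reaction energy in electronic energy between the separate, relaxed molecules of the two sides at B3LYP-D3(BJ)/def2-SVP in the gas phase. Beside it stands a -55.4 kcal/mol reaction energy in electronic energy between the separate, relaxed molecules of the two sides at PBE0-D3(BJ)/def2-SVP//B3LYP-D3(BJ)/def2-SVP in the gas phase. The third entry is a -52.2 kcal/mol reaction energy in electronic energy between the separate, relaxed molecules of the two sides at ωB97M-V/def2-TZVP//B3LYP-D3(BJ)/def2-SVP in the gas phase.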